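`O=[S:8]1(=O)[CH2:7][CH:5]=[CH:9][C@@H:4]1c1cccc(F)c1>>O=[S:8]=O.Fc1cccc(/[CH:4]=[CH:9]\[CH:5]=[CH2:7])c1`

`O=[S:8]1(=O)[CH2:7][CH:5]=[CH:9][C@H:4]1Cl>>O=[S:8]=O.Cl/[CH:4]=[CH:9]\[CH:5]=[CH2:7]`

Read from left to right, both reactions drawn here are of one class: each is a cheletropic loss of sulfur dioxide from a 3-sulfolene to a diene.

The single change between the two structures is the group on C4: the 3-fluorophenyl member carries a 3-fluorophenyl ring there, the chloro member a chlorine atom. Each reactant is a five-membered ring of S8, C7, C5, C9 and C4, in which S8 bears two doubly bonded oxygens, C7 is a methylene carbon, C5 and C9 are joined by the ring's double bond, and C4 carries one hydrogen and the group. In both members C7-S8 and C4-S8 break, and no bond forms between atoms that are unbonded in the reactant. C7-C5 rises to a double bond, C9-C4 rises to a double bond, and C5-C9 drops to a single bond. The changed group sits directly on C4, an atom whose bond to S8 breaks. In the chloro member the chlorine is bonded straight to that reacting carbon; in the 3-fluorophenyl member a ring carbon is bonded to it, and the fluorine lies further off, at the meta position of the ring. The products are sulfur dioxide, made of S8 and its two oxygens, and an open-chain diene running C4, C9, C5, C7, with the group on C4 at one end and a methylene at C7 at the other.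

The zero of both barriers is the reactant at its lowest located minimum; no structure is optimised anew for either level: the geometries are those of B3LYP-D3(BJ)/def2-SVP; all barriers here are electronic energies in the gas phase; a gap is called only where it is larger than 1.0 kcal/mol.

For the 3-fluorophenyl member the barrier at B3LYP-D3(BJ)/def2-SVP is 19.2 kcal/mol, for the chloro member it is 20.1 kcal/mol; at 0.9 kcal/mol apart the two are too close to call.

The 3-fluorophenyl member's barrier stands at 24.4 kcal/mol and the chloro member's at 26.2 kcal/mol at B3LYP-D3(BJ)/def2-TZVP: the two lie 1.8 kcal/mol apart, and the 3-fluorophenyl member has the lower barrier.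

With the change of level the 3-fluorophenyl member's barrier moves by +5.2 kcal/mol and the chloro member's by +6.1 kcal/mol; with its sign, as the chloro member's barrier less the 3-fluorophenyl member's, the gap reads +0.9 kcal/mol and then +1.8 kcal/mol: a move of 0.9 kcal/mol.

For the 397 pairs counted in this class, which 293 reactions make up, barriers move by 5.1 kcal/mol in the median, gaps by 0.5 kcal/mol, each taken without its sign; in eight of ten pairs the gap moves by 1.2 kcal/mol at most; where the gap is called at B3LYP-D3(BJ)/def2-SVP, in 225 pairs, the order holds at B3LYP-D3(BJ)/def2-TZVP in 183, turns in none and is too close to call in 42; this pair is one of those counted.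

Turning to a further pair of the class, the gap at B3LYP-D3(BJ)/def2-SVP stands for the gap at B3LYP-D3(BJ)/def2-TZVP, give or take 1.2 kcal/mol in eight cases of ten; a barrier by itself moves by 5.1 kcal/mol in the median, at least twice as far as a gap (0.5 kcal/mol); what is counted is what the change of level does to a pair's gap, not the error of either level.

The gap of this pair moves by 0.9 kcal/mol, which lies within the 1.2 kcal/mol that covers eight cases of ten; at B3LYP-D3(BJ)/def2-SVP the two are too close to call; at B3LYP-D3(BJ)/def2-TZVP the 3-fluorophenyl member has the lower barrier.

How often such an estimate holds was counted on some computed cases of the class; for further cases it may hold less often.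

B3LYP-D3(BJ)/def2-TZVP puts the barriers too low: on the same geometries ωB97M-V/def2-TZVP gives 34.7 kcal/mol for the 3-fluorophenyl member and 35.0 kcal/mol for the chloro member. By those values the two barriers are too close to rank.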